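How high is the barrier for this one step? The structures have to be read before that can be asked of any calculation. The step as drawn is `c1cc(N2CCN(C(Cn3c(C)[c:8]([Cl:2])c(S(=O)(=O)C)n3)=O)CC2)cc(c1Cl)OC.C[S-:4]>>n1(CC(=O)N2CCN(c3cc(OC)c(cc3)Cl)CC2)c(C)[c:8]([S:4]C)c(S(=O)(C)=O)n1.[Cl-:2]`. In kind, the step is an attack of an anion on a halogen-bearing aromatic carbon.

Two bonds change: C8-S4 forms and C8-Cl2 breaks. C8 belongs to a five-membered ring with two adjacent nitrogens. One ring neighbour of C8 carries a methylsulfonyl group, the other a methyl group, and a nitrogen of the ring bears the side chain with the amide carbonyl. The formal negative charge of the methanethiolate stands on S4.

None of this tells what the saddle point looks like. Does the sulfur stand close to C8 there? Has the chlorine moved off? Each distance needs a yardstick. For the bond that breaks, the computation returns C8-Cl2 measuring 1.71 Å at the start of the path; for the bond that forms, it has a C8-S4 length of 1.75 Å at the path's product end. Now the saddle point itself: the optimised structure has 2.25 Å for C8-S4 and 1.90 Å for C8-Cl2 at the saddle.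

How much bonding do those distances stand for? Here, the charges and the Wiberg bond orders were computed with GFN2-xTB. The same structure has C8-S4 with a bond order of 0.45 at the saddle, beside C8-Cl2 with a bond order of 0.78.

Which partner gives up electrons in that picture? The methanethiolate has given up charge at the saddle point, and the substrate has taken up charge at the saddle point.

The question of the opening can now be taken up. For the energies, the scale is gas-phase free energy (298 K, 1 atm, low modes after Grimme), from the partners' complex, if nothing else is said. The origin of the geometries and energies is OrbMol v2, which is a neural network potential. The computation finds a 32.1 kcal/mol barrier for this step. And where does the step finish? Its computed balance is a reaction energy of -26.8 kcal/mol, from start to end of the path, with the products together as one complex. The barrier rests on one initial conformer. The potential approximates ωB97M-V with def2-TZVPD. The energy of the saddle point was lowered by three tenths of a kcal/mol, a correction fitted to DFT on related steps.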